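`C[CH:5]([NH:7]O)[C:3](N)(N)[NH2:4]`

Start with C3. It carries three amino groups, one of them the group with N4, and its one carbon neighbour is C5. C5 carries a methyl group, one hydrogen and N7. N7 bears a hydroxyl group and the hydrogen H7, while H4 is one of the two hydrogens on N4. N7 and N4 therefore sit on neighbouring carbons, and each brings a hydrogen of its own.

The reaction as drawn is `C[CH:5]([NH:7]O)[C:3](N)(N)[NH2:4]>>N[C:3](N)=[NH:4].C/[CH:5]=[N:7]\O.[H][H]`.

What must change between the two sides? Three bonds are lost: N7-H7, N4-H4 and C3-C5. H7-H4 is the one new bond, and it leaves as a molecule of hydrogen. C5-N7 rises to a double bond, and C3-N4 rises to a double bond as well. One molecule thus comes apart into three.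

At the saddle point of this step the reacting atoms form a ring of six atoms. The saddle point and the minima on both sides were optimised at B3LYP-D3(BJ)/def2-SVP in gas phase. How high does the saddle point stand? And how far does that figure differ from level to level?

What follows is electronic energy at B3LYP-D3(BJ)/def2-SVP in the gas phase wherever nothing else is named, with each barrier counted from the minimum at the reactant end of the path. The step has a barrier of 77.2 kcal/mol in electronic energy above the minimum at the reactant end of the path at B3LYP-D3(BJ)/def2-SVP in the gas phase.

Every further level is a single point on these optimised structures. What do they give for the same saddle point? The first single point yields a barrier of 77.8 kcal/mol in electronic energy above the minimum at the reactant end of the path at B3LYP/def2-SVP//B3LYP-D3(BJ)/def2-SVP in the gas phase. The next one yields a barrier of 89.2 kcal/mol in electronic energy above the minimum at the reactant end of the path at M06-2X/def2-TZVP//B3LYP-D3(BJ)/def2-SVP in the gas phase. The remaining one yields a barrier of 91.0 kcal/mol in electronic energy above the minimum at the reactant end of the path at ωB97M-V/def2-TZVP//B3LYP-D3(BJ)/def2-SVP in the gas phase.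

What about the product end of the path? The step has a 12.6 kcal/mol reaction energy in electronic energy between the minima at the two ends of the path at B3LYP-D3(BJ)/def2-SVP in the gas phase. The first single point yields an 8.8 kcal/mol reaction energy in electronic energy between the minima at the two ends of the path at B3LYP/def2-SVP//B3LYP-D3(BJ)/def2-SVP in the gas phase. The next one yields a 17.7 kcal/mol reaction energy in electronic energy between the minima at the two ends of the path at M06-2X/def2-TZVP//B3LYP-D3(BJ)/def2-SVP in the gas phase. The remaining one yields a 17.8 kcal/mol reaction energy in electronic energy between the minima at the two ends of the path at ωB97M-V/def2-TZVP//B3LYP-D3(BJ)/def2-SVP in the gas phase.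

That leaves the barriers, each set against the level of the optimisation. How large is each shift? Taken in the same order, going from B3LYP-D3(BJ)/def2-SVP to B3LYP/def2-SVP//B3LYP-D3(BJ)/def2-SVP, in electronic energy in the gas phase, moves the barrier, counted from the minimum at the reactant end of the path, by 0.5 kcal/mol, which counts as about the same. For the second single point, going from B3LYP-D3(BJ)/def2-SVP to M06-2X/def2-TZVP//B3LYP-D3(BJ)/def2-SVP, in electronic energy in the gas phase, raises the barrier, counted from the minimum at the reactant end of the path, by 12.0 kcal/mol. For the third, going from B3LYP-D3(BJ)/def2-SVP to ωB97M-V/def2-TZVP//B3LYP-D3(BJ)/def2-SVP, in electronic energy in the gas phase, raises the barrier, counted from the minimum at the reactant end of the path, by 13.8 kcal/mol.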